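I start from the drawing: `CC[C:1]1=[CH:2][CH:3]=[CH:8][C@:4]1(C)[C:6](=O)OC>>CC[C@@:1]1([C:6](=O)OC)[CH:2]=[CH:3][CH:8]=[C:4]1C`. The ring has five carbons. C4 is its saturated carbon. It bears a methyl group and the ester group, attached through the ester carbon C6. C1 is the ring neighbour of C4, and it bears an ethyl group. On the right the roles are swapped. C1 is now saturated and bears the ethyl group and the ester group, while C4 is a diene carbon bearing the methyl group.

I commit to the bonds. C6-C1 forms. C6-C4 breaks. C1-C2 drops to a single bond, and C3-C8 does too. C2-C3 rises to a double bond, and so does C4-C8.

The step drawn here, read from left to right, is a [1,5]-sigmatropic shift of an acyl group around a cyclopentadiene ring.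

What should this cost? The forecaster reasoned that a carbonyl-bearing group should shift more easily than a plain alkyl group. It expected the carbonyl oxygen and its pi system to stabilise the partial bonds by interacting with the ring electrons. The barrier should then lie well below that of an alkyl shift, with a small extra cost expected from the alkyl groups on C1 and C4.

And the energy of the whole step? The forecaster judged the two sides to be nearly mirror images in bonding. It expected the ethyl group on the quaternary carbon beside the ester to cost a little. A methyl group on the diene should also stabilise it marginally less than an ethyl group would. The net change should be very small and slightly uphill.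

Now I need real energies. The level is ωB97M-V/def2-TZVP//B3LYP-D3(BJ)/def2-SVP in the gas phase and the energies are given in electronic energy, unless something else is named; a barrier is counted from the reactant at its lowest located minimum.

For this saddle point the calculation gives a 33.8 kcal/mol barrier in electronic energy above the reactant at its lowest located minimum at ωB97M-V/def2-TZVP//B3LYP-D3(BJ)/def2-SVP in the gas phase. The blind forecast of 24.0 kcal/mol for the barrier in electronic energy above the reactant at its lowest located minimum at ωB97M-V/def2-TZVP//B3LYP-D3(BJ)/def2-SVP in the gas phase came out 9.8 kcal/mol too low.

Where else can I start the count? The minimum at the reactant end of the path is a starting point of its own, and from it I get a 30.7 kcal/mol barrier in electronic energy above the minimum at the reactant end of the path at ωB97M-V/def2-TZVP//B3LYP-D3(BJ)/def2-SVP in the gas phase.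

Next I keep the structures and change the method. With the saddle point and the minima on both sides kept as optimised at B3LYP-D3(BJ)/def2-SVP, the barrier in electronic energy above the reactant at its lowest located minimum in the gas phase comes to 31.1 kcal/mol at B3LYP-D3(BJ)/def2-SVP, 31.3 kcal/mol at B3LYP/6-31G(d), 31.7 kcal/mol at M06-2X/6-31G(d), 32.6 kcal/mol at M06-2X/def2-TZVP and 33.8 kcal/mol at ωB97M-V/def2-TZVP.

I take the shifts one at a time. In electronic energy in the gas phase, the change from B3LYP-D3(BJ)/def2-SVP to B3LYP/6-31G(d)//B3LYP-D3(BJ)/def2-SVP moves the barrier, counted from the reactant at its lowest located minimum, by 0.2 kcal/mol, which counts as about the same. Next, in electronic energy in the gas phase, the change from B3LYP-D3(BJ)/def2-SVP to M06-2X/6-31G(d)//B3LYP-D3(BJ)/def2-SVP moves the barrier, counted from the reactant at its lowest located minimum, by 0.6 kcal/mol, which counts as about the same. Then, in electronic energy in the gas phase, the change from B3LYP-D3(BJ)/def2-SVP to M06-2X/def2-TZVP//B3LYP-D3(BJ)/def2-SVP raises the barrier, counted from the reactant at its lowest located minimum, by 1.5 kcal/mol.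

I turn to the continuum models last. Going from the gas phase to a conductor-like polarizable continuum model of acetonitrile at B3LYP-D3(BJ)/def2-SVP, in electronic energy, moves the barrier, counted from the reactant at its lowest located minimum, by 0.3 kcal/mol, which counts as about the same. Next, going from the gas phase to the SMD (solvation model based on density) continuum model of acetonitrile at B3LYP-D3(BJ)/def2-SVP, in electronic energy, moves the barrier, counted from the reactant at its lowest located minimum, by 0.1 kcal/mol, which counts as about the same. For the other solvent, going from the gas phase to a conductor-like polarizable continuum model of toluene at B3LYP-D3(BJ)/def2-SVP, in electronic energy, moves the barrier, counted from the reactant at its lowest located minimum, by 0.1 kcal/mol, which counts as about the same. Then, going from the gas phase to the SMD (solvation model based on density) continuum model of toluene at B3LYP-D3(BJ)/def2-SVP, in electronic energy, moves the barrier, counted from the reactant at its lowest located minimum, by 0.0 kcal/mol, which counts as about the same.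

Where does the step lead? The path ends with a reaction energy of -1.9 kcal/mol in electronic energy between the minima at the two ends of the path at ωB97M-V/def2-TZVP//B3LYP-D3(BJ)/def2-SVP in the gas phase. I also find a reaction energy of -1.7 kcal/mol in electronic energy between the minima at the two ends of the path at B3LYP-D3(BJ)/def2-SVP in the gas phase. The two molecules show a reaction energy of -0.1 kcal/mol in electronic energy between the separate, relaxed molecules of the two sides at ωB97M-V/def2-TZVP//B3LYP-D3(BJ)/def2-SVP in the gas phase. The blind forecast of 0.5 kcal/mol for the reaction energy in electronic energy between the separate, relaxed molecules of the two sides at ωB97M-V/def2-TZVP//B3LYP-D3(BJ)/def2-SVP in the gas phase came out 0.6 kcal/mol too high, which counts as a hit.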